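Groups on the reacting atoms, straight from the drawing: `COC(=O)[C:2](/[CH:1]=[N:4]/C1CCCC1)=[N+:3]=[N-:5]>>COC(=O)[c:2]1[cH:1][n:4](C2CCCC2)[n:5][n:3]1`. The step drawn here, read from left to right, is a ring closure of an alpha-diazoimine to a 1,2,3-triazole. C2 is the diazo carbon, and besides N3 it carries the methyl ester group, attached through the carbonyl carbon, and C1. C1 bears one hydrogen and is double-bonded to N4, the imine nitrogen. N4 carries the cyclopentyl group, attached through a ring carbon that bears one hydrogen. N3 has a formal plus charge, and N5, the end of the diazo group, has a formal minus charge. The reacting atoms make an open chain in the order N5, N3, C2, C1, N4, with N5 and N4 at its two ends. N4-N5 forms and closes a five-membered ring. In the same step, N4-C1 and C2-N3 drop to single bonds and C1-C2 gains double-bond character. N5 has one neighbour in the reactant, N3, and two in the product, N3 and N4. The product has no formal charges, and its ring holds three adjacent nitrogens. The geometries are those optimised in the gas phase, and a solvent model enters by single-point energies on them; barriers are told in electronic energy, at B3LYP-D3(BJ)/def2-SVP; every barrier is taken from the reactant at its lowest located minimum. For this step a barrier of 6.5 kcal/mol in a conductor-like polarizable continuum model of acetonitrile stands beside one of 5.8 kcal/mol in the SMD (solvation model based on density) continuum model of acetonitrile, a shift of -0.7 kcal/mol with the change of model. Taking the 92 counted steps of the class together, this change of model moves the barrier by -0.6 kcal/mol in the median; -0.7 kcal/mol to -0.4 kcal/mol covers eight of ten steps; this step is one of the counted; it lies at the lower edge of that span. When a further step of the class is taken up, the barrier in the conductor-like model of acetonitrile less 0.6 kcal/mol serves as the estimate of the one in the SMD model of acetonitrile; the margin that goes with the estimate is 0.2 kcal/mol, the farthest that the span runs from its median; the margin speaks of the shift alone and leaves open whether either model is right. With this step's own numbers the rule reads 6.5 kcal/mol less 0.6 kcal/mol, or 5.9 kcal/mol, and the calculation in the SMD model of acetonitrile has 5.8 kcal/mol, so that 0.1 kcal/mol lies between the two, inside the margin; had nothing been taken off, 0.7 kcal/mol would lie between the two.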